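Methylthio member: `Cc1cccc([C:2]#[N+:9][S-:8])c1.CS[C:7]#[CH:6]>>CS[c:7]1[s:8][n:9][c:2](-c2cccc(C)c2)[cH:6]1`

Methyl member: `Cc1cccc([C:2]#[N+:9][S-:8])c1.C[C:7]#[CH:6]>>Cc1cccc(-[c:2]2[n:9][s:8][c:7](C)[cH:6]2)c1`

One class holds both reactions shown: taken from left to right as drawn, either one is a 1,3-dipolar cycloaddition of a nitrile sulfide to an alkyne.

One change between the two structures: the group on C7, a methylthio group in the methylthio member and a methyl group in the methyl member. Left-hand side of each: two molecules. One is the nitrile sulfide, identical in both members, with a methyl-substituted benzene ring on C2, then the chain C2, N9, S8, with a formal plus on N9 and a formal minus on S8. The other is the alkyne C6-C7, hydrogen on C6, the varied group on C7. Right-hand side of each: one molecule, built around a five-membered ring of three carbons, one nitrogen and one sulfur. New bonds, for both members: C2-C6 forms and S8-C7 forms. C2-N9 is triple on the left-hand side and double on the right-hand side, and C6-C7 likewise. The formal charges on N9 and S8 are gone. The varied group sits directly on C7, an atom whose bonds change, on both sides: on an alkyne carbon on the left-hand side, on a ring carbon bonded to S8 on the right-hand side. The methylthio member attaches it through the group's own sulfur, an atom distinct from S8.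

Both reaction energies are defined alike: the difference between the separate, relaxed molecules of the two sides, with the left-hand side subtracted; which member has the lower, that is the more negative, reaction energy is said only for differences above 1.0 kcal/mol; the structures of reactants and products were optimised once, at B3LYP-D3(BJ)/def2-SVP, and their harmonic frequencies come from that level too; the reaction energies compared come from the single level B3LYP-D3(BJ)/def2-SVP, for the gas phase; free energy is meant at 298.15 K, with each molecule as an ideal gas at 1 atm; where two molecules become one, the free motion of two is traded for vibration in one, and the entropy so lost puts the reaction energy in free energy above the electronic one.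

For the reaction energy in electronic energy the calculation returns -81.0 kcal/mol for the methylthio member and -78.8 kcal/mol for the methyl member; the two differ by 2.2 kcal/mol, with the methylthio member the lower.

The methylthio member has a reaction energy of -63.2 kcal/mol in free energy, the methyl member one of -62.7 kcal/mol, 0.5 kcal/mol from each other: no lower member is named.

Run the methyl member's reaction forwards and the methylthio member's backwards, on paper: the energy of that exchange is the methyl member's reaction energy less the methylthio member's.

The methylthio member's reaction energy shifts by +17.8 kcal/mol between electronic energy and free energy; the methyl member's shifts by +16.1 kcal/mol; the difference was +2.2 kcal/mol and becomes +0.5 kcal/mol: a change of 1.7 kcal/mol.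

In this class, where 434 pairs of 325 reactions are counted, a pair's difference changes by a median of 0.4 kcal/mol, against 17.2 kcal/mol for a reaction energy alone, both as sizes; in eight pairs out of ten the change is 0.9 kcal/mol or less; 229 pairs can be ranked in electronic energy, and in free energy the ranking is unchanged in 205, reversed in none and lost, as too close, in 24; the pairs counted for the class include this pair.

For one more pair from the class, the difference in free energy can be put equal to the one in electronic energy, a rule that is off by 0.9 kcal/mol or less eight times out of ten; of the 229 ranked pairs the ranking survives in 205; single reaction energies are shifted at least twice as much, 17.2 kcal/mol against 0.4 kcal/mol in the median; the 0.9 kcal/mol reflects how the differences scatter, not how accurate the harmonic treatment is.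

Held against that rule, this pair's difference changes by 1.7 kcal/mol, outside the rule's 0.9 kcal/mol; and a ranking is possible in electronic energy (the methylthio member lower) but not in free energy.

How often such an estimate holds was counted on some computed cases of the class; for further cases it may hold less often.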